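`C=[CH:3][N:8](O)[N:6]=[CH2:1]`

Student: How high is the barrier for splitting this molecule into ethene and its partner, and what does each level of theory give for it?

Tutor: Start with the ring of atoms in which the bonds change. At the saddle point the reacting atoms form a ring of five: C1, H1, C3, N8 and N6. You can trace it in the labelled reactant `C=[CH:3][N:8](O)[N:6]=[CH2:1]`. N8 carries the vinyl group through C3, it carries a hydroxyl group, and it is bonded to N6. N6 is doubly bonded to C1, a methylene end, and H1 is one of the hydrogens on C1.

Now read the products. One is `C=[CH2:3]`, the other is `[CH-:1]=[N+:6]=[N:8]O`. For C3 to leave as part of ethene, N8-C3 breaks. C3 then needs a hydrogen, and it takes H1: C1-H1 breaks and C3-H1 forms. In the drawn structures N8-N6 rises to a double bond, and the fragment that remains bears a formal negative charge on C1 and a formal positive charge on N6. The hydroxyl group stays on N8 throughout.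

The structures of the saddle point and of the minima on both sides were optimised at B3LYP-D3(BJ)/def2-SVP; the other levels are single points on those structures. What is open, then? How high is the saddle point above the reactant? What does each of the other levels give for the same step? And how do the products stand against the reactant in energy?

One convention before any energy: barriers are counted from the minimum at the reactant end of the path; unless something else is named they are given in electronic energy, in the gas phase, at B3LYP-D3(BJ)/def2-SVP.

On the height of the saddle point, keeping the structures of the saddle point and of the minima on both sides as B3LYP-D3(BJ)/def2-SVP gave them, the barrier in electronic energy above the minimum at the reactant end of the path in the gas phase is 71.7 kcal/mol at B3LYP-D3(BJ)/def2-SVP, 78.2 kcal/mol at M06-2X/def2-TZVP and 76.2 kcal/mol at ωB97M-V/def2-TZVP.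

Next come the two ends of the path. At the geometry's own level the calculation finds a reaction energy of 41.3 kcal/mol in electronic energy between the minima at the two ends of the path at B3LYP-D3(BJ)/def2-SVP in the gas phase. The second level yields a reaction energy of 42.3 kcal/mol in electronic energy between the minima at the two ends of the path at M06-2X/def2-TZVP//B3LYP-D3(BJ)/def2-SVP in the gas phase. From the third comes a reaction energy of 41.2 kcal/mol in electronic energy between the minima at the two ends of the path at ωB97M-V/def2-TZVP//B3LYP-D3(BJ)/def2-SVP in the gas phase.

Now the shifts of the barrier against the geometry's own level, in the same order of levels. For this saddle point, going from B3LYP-D3(BJ)/def2-SVP to M06-2X/def2-TZVP//B3LYP-D3(BJ)/def2-SVP, in electronic energy in the gas phase, raises the barrier, counted from the minimum at the reactant end of the path, by 6.5 kcal/mol. Likewise, going from B3LYP-D3(BJ)/def2-SVP to ωB97M-V/def2-TZVP//B3LYP-D3(BJ)/def2-SVP, in electronic energy in the gas phase, raises the barrier, counted from the minimum at the reactant end of the path, by 4.5 kcal/mol.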